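What sits at the reacting atoms? You can read it straight off the drawing: `COC(=O)[C:5](C#N)=[N+:4]=[N-:1].N#CC[N:9]=[CH2:8]>>COC(=O)[C@@:5]1(C#N)[N:4]=[N:1][N:9](CC#N)[CH2:8]1`. The step drawn here, read from left to right, is a 1,3-dipolar cycloaddition of a diazo compound to an imine.

On the left you have two molecules. What is the first one? It is the diazo compound, and its carbon, C5, carries a methyl ester group and a cyano group. C5 is double-bonded to N4, and N4 is double-bonded to the terminal nitrogen, N1. You will see the formal positive charge on N4 and the formal negative charge on N1. And the second molecule? It is the imine, with a methylene end, C8, double-bonded to N9. N9 carries a cyanomethyl group, so a second cyano group stands in this step, one carbon away from N9.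

On the right you have one molecule, a five-membered ring of C5, N4, N1, N9 and C8, with no formal charges. Which bonds are new? C5-C8 forms, and N1-N9 forms. Which are gone? No bond breaks as drawn. C5-N4 drops to a single bond, and C8-N9 drops to a single bond. In the product, C5 is a stereocentre, drawn with one configuration.

The geometries come from B3LYP-D3(BJ)/def2-SVP and stay the same at both levels; all energies are electronic energies in the gas phase; reaction energies are differences between the separate, relaxed molecules of the two sides. This step's reaction energy is -16.6 kcal/mol at B3LYP-D3(BJ)/def2-SVP and -18.2 kcal/mol at ωB97M-V/def2-TZVP, a shift of -1.6 kcal/mol. Over 68 counted steps of this class, the same change of level shifts the reaction energy by -2.1 kcal/mol in the median, by -3.3 kcal/mol to -1.1 kcal/mol in eight of ten; this step is among those counted and lies inside that span. For a further step in this class, the class's rule gives its reaction energy at ωB97M-V/def2-TZVP as the one at B3LYP-D3(BJ)/def2-SVP less 2.1 kcal/mol, give or take 1.2 kcal/mol, as far as that span reaches from the median; that margin is on the change of level alone. On this step: -16.6 kcal/mol less 2.1 kcal/mol gives -18.7 kcal/mol; at ωB97M-V/def2-TZVP the calculation gives -18.2 kcal/mol; the difference, 0.5 kcal/mol, is inside the margin.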